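The forecaster had only the drawn structures, the list of bonds that change, and the question asked. No energy, no distance and no charge from the calculation was in view.

What the drawing shows is plain enough. The starting material `C=[C:8]1[C-:4](C)/[N+:5]1=[N:3]/C` holds a ring of three atoms: N5, C4 and C8. N5 carries a formal positive charge and a double bond to N3 outside the ring. C4 carries a formal negative charge and a methyl group. C8 carries a methylene group through a double bond outside the ring. In the product `C=[C:8]=[C:4](C)/[N:5]=[N:3]/C` the ring is gone. N5-C8 breaks, C4-C8 rises to a double bond, and the formal charges on N5 and C4 vanish. C8 ends up as the middle carbon of an allene, next to an azo group.

The forecaster reasoned that the electron pair drawn on C4 would fold toward C8 as the ring opened. It reasoned that N5 would keep the electrons of the breaking bond, so that its positive charge would be quenched. The forecaster thought that opening the small ring, cancelling the charges and building the new pi system would all push the same way. The step was therefore expected to release energy and to need only a small climb. The forecaster argued that C4 already sits next to C8, so that the atoms would have to rearrange very little. It thought the bond from C8 to N5 should already be weakened in the starting ring. From this the forecaster concluded that the transition state would come early, and that N5-C8 would be stretched only moderately at that point.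

Now the calculation. On the course of the reaction, the path has a single stage. The geometry comes next: the calculation gives an N5-C8 distance of 1.46 Å at the reactant end of the path and an N5-C8 distance of 1.71 Å at the transition state. A word on definitions is needed here: bond orders are Wiberg bond orders in the IAO basis and charges are IAO charges, at B3LYP-D3(BJ)/def2-SVP. At the saddle point the calculation finds an N5-C8 bond order of 0.59 at the transition state, alongside a C4-C8 bond order of 1.31 and an N5-N3 bond order of 1.55. Expressed as progress, N5-C8 has made 34% of its change in bond order. The charge on the ring nitrogen can be followed as well: the calculation gives N5 with a charge of 0.15 e at the reactant end of the path and then N5 with a charge of 0.04 e at the transition state. For its carbon partner it gives C8 with a charge of 0.09 e at the reactant end of the path and C8 with a charge of 0.11 e at the transition state.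

Then the energies, with the convention stated once: unless something else is named, an energy here is an electronic energy at M06-2X/def2-TZVP on geometries from B3LYP-D3(BJ)/def2-SVP in the gas phase, and a barrier is counted from the minimum at the reactant end of the path. For the climb out of the ring, the calculation gives a barrier of 11.0 kcal/mol in electronic energy above the minimum at the reactant end of the path at M06-2X/def2-TZVP//B3LYP-D3(BJ)/def2-SVP in the gas phase. Checked with the other methods, the same saddle point gives a barrier in electronic energy above the minimum at the reactant end of the path in the gas phase of 8.0 kcal/mol at B3LYP-D3(BJ)/def2-SVP, 8.4 kcal/mol at ωB97M-V/def2-TZVP and 11.0 kcal/mol at M06-2X/def2-TZVP. For the whole step the calculation gives a reaction energy of -35.9 kcal/mol in electronic energy between the minima at the two ends of the path at M06-2X/def2-TZVP//B3LYP-D3(BJ)/def2-SVP in the gas phase.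

That leaves the three items the forecaster committed to. On the position along the path: the blind forecast that the transition state would be early holds: this is an early transition state. On the breaking bond: the blind forecast of 1.95 Å for N5-C8 at the transition state came out 0.24 Å too long. On the height of the climb: the blind forecast of 8.0 kcal/mol for the barrier in electronic energy above the minimum at the reactant end of the path at M06-2X/def2-TZVP//B3LYP-D3(BJ)/def2-SVP in the gas phase came out 3.0 kcal/mol too low.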